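`FC(F)(F)[C:1]([CH:5]=[CH2:3])=[CH2:9].C[N:2]=[O:7]`

Let us start with the bonds. Two new bonds have to be made: C3-N2 forms and C9-O7 forms. Between them they tie the two ends of a four-carbon chain to the two atoms of a nitroso group. Inside the chain, C3-C5 drops to a single bond, C1-C9 drops to a single bond, and C5-C1 rises to a double bond. N2-O7 drops to a single bond as well. We write it out once, for the trifluoromethyl member: `FC(F)(F)[C:1]([CH:5]=[CH2:3])=[CH2:9].C[N:2]=[O:7]>>C[N:2]1[CH2:3][CH:5]=[C:1](C(F)(F)F)[CH2:9][O:7]1`. The reacting atoms C3, C5, C1, C9, O7 and N2 form a ring of six atoms at the transition state, and the product is a six-membered ring that keeps nitrogen and oxygen next to each other.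

What do the five members share as drawn? The nitroso partner is the same every time, `C[N:2]=[O:7]`, with a methyl group on N2. The chain is the same too, apart from one place. The group on C1 varies: trifluoromethyl in `[CH2:3]=[CH:5][C:1](=[CH2:9])C(F)(F)F`, methyl in `[CH2:3]=[CH:5][C:1](=[CH2:9])C`, bromo in `[CH2:3]=[CH:5][C:1](=[CH2:9])Br`, chloro in `[CH2:3]=[CH:5][C:1](=[CH2:9])Cl`, cyano in `[CH2:3]=[CH:5][C:1](=[CH2:9])C#N`. Now, where does C1 sit? It is an inner carbon of the chain. It is directly bonded to C9, the methylene end that takes the oxygen. It is two bonds away from C3, the methylene end that takes the nitrogen. The group itself makes no new bond and gives none up; it ends on the ring double bond of the product, as in `CN1CC=C(C(F)(F)F)CO1`.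

We can sort the members by the atom that joins the group to C1. In three of them that atom is a carbon: trifluoromethyl, methyl, cyano. In the other two it is a halogen: bromo and chloro.

How high is the climb, and how does it respond to the group on C1? A word on conventions before any energy goes on the board: energies are given in electronic energy at ωB97M-V/def2-TZVP//B3LYP-D3(BJ)/def2-SVP in the gas phase, unless something else is named, and a barrier is counted from the separated molecules. The members are compared by their exo transition states, and the endo ones are left out. We begin with the two groups that differ only in fluorine against hydrogen on the attached carbon. Here the barrier in electronic energy above the separated molecules at ωB97M-V/def2-TZVP//B3LYP-D3(BJ)/def2-SVP in the gas phase for the trifluoromethyl member, 20.9 kcal/mol, is lower than that for the methyl member, 22.5 kcal/mol. Next we set methyl beside a halogen, and the barrier in electronic energy above the separated molecules at ωB97M-V/def2-TZVP//B3LYP-D3(BJ)/def2-SVP in the gas phase for the methyl member, 22.5 kcal/mol, and that for the bromo member, 22.1 kcal/mol, are about the same. Then one halogen against the other: the barrier in electronic energy above the separated molecules at ωB97M-V/def2-TZVP//B3LYP-D3(BJ)/def2-SVP in the gas phase for the bromo member, 22.1 kcal/mol, and that for the chloro member, 22.3 kcal/mol, are about the same. For the remaining neighbours, the barrier in electronic energy above the separated molecules at ωB97M-V/def2-TZVP//B3LYP-D3(BJ)/def2-SVP in the gas phase for the chloro member, 22.3 kcal/mol, and that for the cyano member, 21.8 kcal/mol, are about the same. Across all five the computed values span a range of 1.6 kcal/mol between the lowest and the highest value of the barrier in electronic energy above the separated molecules at ωB97M-V/def2-TZVP//B3LYP-D3(BJ)/def2-SVP in the gas phase in the series.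

Which other quantity changes from member to member? We take them one at a time. What does ring closure release in each case? The calculation puts the members in rising order of the reaction energy in electronic energy between the separate, relaxed molecules of the two sides at ωB97M-V/def2-TZVP//B3LYP-D3(BJ)/def2-SVP in the gas phase: the trifluoromethyl member, -37.8 kcal/mol; the cyano member, -36.6 kcal/mol, and the bromo member, -36.3 kcal/mol, and the chloro member, -35.9 kcal/mol, and the methyl member, -35.8 kcal/mol, about the same.

Now to the saddle point itself. For what comes next, by bond order is meant the Wiberg bond order in the IAO basis, by charge the IAO charge, at B3LYP-D3(BJ)/def2-SVP. Where along the way does the saddle point lie? In the calculation, the transition state is early in all five members.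

The two new bonds are of different kinds, one to nitrogen and one to oxygen, and the varied group is next to only one of the carbon ends. Which of the two has come further? In the trifluoromethyl case C3-N2 stands at 49% of its change in bond order at the transition state of the trifluoromethyl member, while C9-O7 stands at 27% of its change in bond order. With methyl on C1, C3-N2 stands at 48% of its change in bond order at the transition state of the methyl member, and C9-O7 stands at 30% of its change in bond order. For the cyano group we find that C3-N2 stands at 47% of its change in bond order at the transition state of the cyano member and C9-O7 stands at 30% of its change in bond order. For the two halogens we note only the sequence: at the transition state of the bromo member, C9-O7 is less advanced than C3-N2, and at the transition state of the chloro member, C9-O7 is less advanced than C3-N2.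

One question is left. C9 is the reacting atom that stands right next to the varied group. What charge does it carry at the saddle point in each member? The computed charges come out in rising order of the charge on C9 at the transition state: the chloro member, -0.26 e, and the bromo member, -0.25 e, and the methyl member, -0.24 e, and the trifluoromethyl member, -0.24 e, about the same; the cyano member, -0.21 e.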